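Take the reaction as drawn: `COC(OC)/[C:2]([CH:1]=[CH2:8])=[CH:7]/[CH:3]=[C:9]=O>>COC(OC)[C:2]1=[CH:1][CH2:8][C:9](=O)[CH:3]=[CH:7]1`. What sits on the atoms that react? Start at C9. It is the ketene carbon: it carries the oxygen through a double bond and reaches C3 through a second double bond. C3 and C7 each carry one hydrogen and are plain links in the chain. C2 is the branching atom. It carries the dimethoxymethyl group, a carbon with two methoxy groups and one hydrogen on it. From C2 the chain goes on to C1, which carries one hydrogen, and stops at C8, a methylene end with two hydrogens. The two ends of the chain are thus C9 and C8, one with an oxygen on it, the other with hydrogens alone.

What has to change to reach the right-hand side? Compare the two drawings. The product as drawn holds a six-membered ring with a ketone carbonyl in it. C9-C8 is the new bond, and it closes that ring. The other changes run round the chain. C3-C7 and C2-C1 each rise to a double bond. C9-C3, C7-C2 and C1-C8 each drop to a single bond. The dimethoxymethyl group stays on C2, the oxygen stays on C9, and no hydrogen moves from one carbon to another.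

As drawn, from left to right, this step is a six-electron ring closure of a dienylketene to a cyclohexa-2,4-dienone.

Now you need two conventions for the calculation. What follows is electronic energy at B3LYP-D3(BJ)/def2-SVP in the gas phase wherever nothing else is named, with each barrier counted from the minimum at the reactant end of the path. Also, by bond order is meant the Wiberg bond order in the IAO basis, by charge the IAO charge.

With those in hand, what is open? Where on the path does the transition state lie? How high is the barrier? And where on the stretch does the new bond reach the midpoint of its change?

Walk along the path, then, and keep your eye on the pair C9 and C8, the two atoms of the new bond. At 24% of the stretch of the path in which the bonds change the electronic energy at B3LYP-D3(BJ)/def2-SVP in the gas phase is 5.4 kcal/mol above the minimum at the reactant end of the path, with C9-C8 at 2.36 Å (bond order 0.16).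

Where is the top of the climb? The transition state lies at 39% of the stretch of the path in which the bonds change. Judged by how far the bond changes have come, the transition state is early. How high does it stand? The climb comes out as a barrier of 6.6 kcal/mol in electronic energy above the minimum at the reactant end of the path at B3LYP-D3(BJ)/def2-SVP in the gas phase. Beside it stands a barrier of 10.2 kcal/mol in electronic energy above the minimum at the reactant end of the path at ωB97M-V/def2-TZVP//B3LYP-D3(BJ)/def2-SVP in the gas phase. And what is the shape of the profile? The path has a single stage.

Now the new bond itself: where is the midpoint of its change? C9-C8 reaches half of its change at 55% of the stretch of the path in which the bonds change.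

Take one more look at the pair C9 and C8, this time on the other side of the transition state. At 94% of the stretch of the path in which the bonds change the electronic energy at B3LYP-D3(BJ)/def2-SVP in the gas phase is 19.5 kcal/mol below the minimum at the reactant end of the path, with C9-C8 at 1.66 Å (bond order 0.89). The point at 94% of that stretch is not the path's end: its energy stands 8.9 kcal/mol above the minimum at the product end of the path. The step has a reaction energy of -28.4 kcal/mol in electronic energy between the minima at the two ends of the path at B3LYP-D3(BJ)/def2-SVP in the gas phase.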